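In `CO[C:6]([CH:5]=[CH2:9])=[CH2:2].C[C:1](C(=O)C(F)(F)F)=[CH2:8]>>CO[C:6]1=[CH:5][CH2:9][C@:1](C)(C(=O)C(F)(F)F)[CH2:8][CH2:2]1`, a methoxy group sits on C6, the inner carbon next to the methylene end C2, and C5, the other inner carbon, carries a hydrogen beside the methylene end C9. On the second molecule, C1 bears a methyl group and a trifluoroacetyl group, and its partner in the double bond, C8, is a methylene end. Two bonds form, C9-C1 and C2-C8, and a six-membered ring closes. C5-C6 rises to a double bond, and C9-C5, C6-C2 and C1-C8 each drop to a single bond. In the ring of the product, C1 still holds both of its groups and C6 its methoxy group. The step drawn here, read from left to right, is a Diels-Alder reaction.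

The saddle point of this step was optimised at B3LYP-D3(BJ)/def2-SVP in gas phase; it is exo, with the trifluoroacetyl carbonyl group s-cis to the C1-C8 double bond, and its reacting atoms form a ring of six atoms. The minima on both sides come from that level too, and each further level named here is a single point on those structures. How high is the barrier at each level? What reaction energy does each level give? How far does each barrier lie from the one at the level of the optimisation?

Energies are given in electronic energy at B3LYP-D3(BJ)/def2-SVP in the gas phase and a barrier is counted from the separated molecules, unless something else is named. For this saddle point, the calculation gives a barrier of 7.5 kcal/mol in electronic energy above the separated molecules at B3LYP-D3(BJ)/def2-SVP in the gas phase. The first single point yields a barrier of 17.2 kcal/mol in electronic energy above the separated molecules at B3LYP/def2-SVP//B3LYP-D3(BJ)/def2-SVP in the gas phase. Next comes a barrier of 5.9 kcal/mol in electronic energy above the separated molecules at PBE0-D3(BJ)/def2-SVP//B3LYP-D3(BJ)/def2-SVP in the gas phase. A further functional on a different basis set returns a barrier of 11.1 kcal/mol in electronic energy above the separated molecules at M06-2X/6-31G(d)//B3LYP-D3(BJ)/def2-SVP in the gas phase. The series of barriers ends with a barrier of 15.1 kcal/mol in electronic energy above the separated molecules at ωB97X-D/def2-TZVP//B3LYP-D3(BJ)/def2-SVP in the gas phase.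

Now the two sides of the arrow, the separated starting molecules and the ring. The level of the optimisation places them at a reaction energy that comes to -42.9 kcal/mol in electronic energy between the separate, relaxed molecules of the two sides at B3LYP-D3(BJ)/def2-SVP in the gas phase. The single points yield a reaction energy that comes to -33.6 kcal/mol in electronic energy between the separate, relaxed molecules of the two sides at B3LYP/def2-SVP//B3LYP-D3(BJ)/def2-SVP in the gas phase, and then a reaction energy that comes to -53.1 kcal/mol in electronic energy between the separate, relaxed molecules of the two sides at PBE0-D3(BJ)/def2-SVP//B3LYP-D3(BJ)/def2-SVP in the gas phase. Two more entries complete the series: a reaction energy that comes to -48.9 kcal/mol in electronic energy between the separate, relaxed molecules of the two sides at M06-2X/6-31G(d)//B3LYP-D3(BJ)/def2-SVP in the gas phase, and a reaction energy that comes to -43.0 kcal/mol in electronic energy between the separate, relaxed molecules of the two sides at ωB97X-D/def2-TZVP//B3LYP-D3(BJ)/def2-SVP in the gas phase.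

The differences between the barriers come in the same order of levels. For the first single point, from B3LYP-D3(BJ)/def2-SVP to B3LYP/def2-SVP//B3LYP-D3(BJ)/def2-SVP the barrier, counted from the separated molecules, rises by 9.7 kcal/mol; both barriers are in electronic energy in the gas phase. For the second, from B3LYP-D3(BJ)/def2-SVP to PBE0-D3(BJ)/def2-SVP//B3LYP-D3(BJ)/def2-SVP the barrier, counted from the separated molecules, falls by 1.6 kcal/mol; both barriers are in electronic energy in the gas phase. For the third, from B3LYP-D3(BJ)/def2-SVP to M06-2X/6-31G(d)//B3LYP-D3(BJ)/def2-SVP the barrier, counted from the separated molecules, rises by 3.6 kcal/mol; both barriers are in electronic energy in the gas phase. For the fourth, from B3LYP-D3(BJ)/def2-SVP to ωB97X-D/def2-TZVP//B3LYP-D3(BJ)/def2-SVP the barrier, counted from the separated molecules, rises by 7.6 kcal/mol; both barriers are in electronic energy in the gas phase.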